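Student: How does `CC1(C)C/C1=C(/N)O` give off methane in one step, and what happens to the bonds on the way?

Let us begin at the reactant end, with every bond still as drawn. With labels the molecule is `C[C:8]1([CH3:1])C/[C:9]1=[C:7](\O)[NH2:5]`. It has a ring of three carbon atoms. One ring carbon, C8, carries two methyl groups, and one of these is C1. The neighbouring ring carbon, C9, holds a double bond that leads out of the ring to C7. C7 in turn carries a hydroxyl group and the amino nitrogen N5, and H5 is one of the hydrogens on N5.

Now the products: `[H]/[N:5]=[C:7](\O)[C:9]1=[C:8](C)C1` and methane, `[CH4:1]`. Reading one side against the other gives the list of changes. C8-C1 breaks, which sets the methyl group free. N5-H5 breaks, and C1-H5 forms, which turns that methyl group into methane. Along the chain that links the two ends the double bonds move over: C7-N5 rises to a double bond, C7-C9 drops to a single bond, and C8-C9 rises to a double bond inside the small ring. The atoms C1, C8, C9, C7, N5 and H5 make up a ring of six atoms at the transition state.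

That leaves the questions the drawing cannot answer. How high is the barrier? Where on the path does the transition state lie? Do the three bonds that are made or broken change together, or one after the other? Is there any stop on the way?

Two conventions are needed. On energies: unless something else is named, an energy here is an electronic energy at B3LYP-D3(BJ)/def2-SVP in the gas phase, and a barrier is counted from the minimum at the reactant end of the path. On the bonds: bond orders are Wiberg bond orders in the IAO basis.

Take the stop on the way as the starting question: the path has a single stage.

Now walk along the path and watch three things: the distance from the methyl carbon to its ring carbon, the hold of nitrogen on its hydrogen, and the gap between that hydrogen and the methyl carbon. The calculation finds that at 49% of the stretch of the path in which the bonds change the electronic energy at B3LYP-D3(BJ)/def2-SVP in the gas phase is 72.1 kcal/mol above the minimum at the reactant end of the path, with C1-H5 at 1.66 Å (bond order 0.19), N5-H5 at 1.08 Å (0.70), C8-C1 at 2.25 Å (0.53).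

Where is the top from here? In the computed path the transition state lies at 57% of the stretch of the path in which the bonds change, and judged by how far the bond changes have come, the transition state is central. The climb to it comes out as a barrier of 75.1 kcal/mol in electronic energy above the minimum at the reactant end of the path at B3LYP-D3(BJ)/def2-SVP in the gas phase. A second energy on the same geometries yields a barrier of 82.0 kcal/mol in electronic energy above the minimum at the reactant end of the path at ωB97M-V/def2-TZVP//B3LYP-D3(BJ)/def2-SVP in the gas phase.

What about the sequence of the bonds at that top? For the methyl carbon's old and new bond, at the transition state, C1-H5 is less advanced than C8-C1. Likewise, at the transition state, N5-H5 is less advanced than C8-C1. For the two bonds of the hydrogen, N5-H5 and C1-H5 are about equally far along at the transition state.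

Past the top, look at the same three distances again, now asking whether methane is a molecule of its own and what remains between it and the ring. Near the product end, at 97% of the stretch of the path in which the bonds change the electronic energy at B3LYP-D3(BJ)/def2-SVP in the gas phase is 45.1 kcal/mol above the minimum at the reactant end of the path, with C1-H5 at 1.09 Å (bond order 0.88), N5-H5 at 1.80 Å (0.07), C8-C1 at 2.58 Å (0.03).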